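`CC(=O)Oc1ccc(/[N:7]=[CH:5]/[C:8](C)=[N+:1]=[N-:3])cc1`

A: Start with the groups. An aryl ring carrying an acetoxy group sits on N7, C5 has one hydrogen, and C8 holds a methyl group beside the diazo unit. N3 is the end nitrogen of that unit and has the formal negative charge; N1, bound to C8, has the formal positive charge.

B: And the step as drawn?

A: It runs `CC(=O)Oc1ccc(/[N:7]=[CH:5]/[C:8](C)=[N+:1]=[N-:3])cc1>>CC(=O)Oc1ccc(-[n:7]2[cH:5][c:8](C)[n:1][n:3]2)cc1`.

B: Which bond has to appear?

A: N7-N3 forms, and the ring closes over N7, C5, C8, N1 and N3. The aryl ring stays on N7 and the methyl group stays on C8.

B: What do we call that?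

A: The step drawn here, read from left to right, is a ring closure of an alpha-diazoimine to a 1,2,3-triazole.

B: Where do the structures come from?

A: The saddle point and the minima on both sides were optimised at B3LYP-D3(BJ)/def2-SVP, and every other level here is a single point on those geometries.

B: So two things are open. How high is the barrier at each level, and how far apart do the two ends of the path lie?

A: For the energies, unless something else is named, an energy here is an electronic energy at B3LYP-D3(BJ)/def2-SVP in the gas phase, and a barrier is counted from the minimum at the reactant end of the path.

B: What does B3LYP/6-31G(d) do to the barrier?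

A: The calculation finds that, set against B3LYP-D3(BJ)/def2-SVP, B3LYP/6-31G(d)//B3LYP-D3(BJ)/def2-SVP moves the barrier, counted from the minimum at the reactant end of the path, by 0.4 kcal/mol, which counts as about the same, both in electronic energy in the gas phase.

B: And B3LYP-D3(BJ)/6-31G(d)?

A: On the same geometries, set against B3LYP-D3(BJ)/def2-SVP, B3LYP-D3(BJ)/6-31G(d)//B3LYP-D3(BJ)/def2-SVP moves the barrier, counted from the minimum at the reactant end of the path, by 0.2 kcal/mol, which counts as about the same, both in electronic energy in the gas phase.

B: Now the barriers themselves, level by level.

A: In the calculation, with the saddle point and the minima on both sides kept as optimised at B3LYP-D3(BJ)/def2-SVP, the barrier in electronic energy above the minimum at the reactant end of the path in the gas phase comes to 6.7 kcal/mol at B3LYP-D3(BJ)/def2-SVP, 7.1 kcal/mol at B3LYP/6-31G(d) and 6.5 kcal/mol at B3LYP-D3(BJ)/6-31G(d).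

B: What separates the two ends of the path?

A: The computed step has a reaction energy of -21.0 kcal/mol in electronic energy between the minima at the two ends of the path at B3LYP-D3(BJ)/def2-SVP in the gas phase. The first single point gives a reaction energy of -20.5 kcal/mol in electronic energy between the minima at the two ends of the path at B3LYP/6-31G(d)//B3LYP-D3(BJ)/def2-SVP in the gas phase. The second single point gives a reaction energy of -21.3 kcal/mol in electronic energy between the minima at the two ends of the path at B3LYP-D3(BJ)/6-31G(d)//B3LYP-D3(BJ)/def2-SVP in the gas phase.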